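`CC(C)[CH:2]=[C:5]=O.Fc1cc(F)cc([CH:7]=[O:4])c1`

An isopropyl group sits on C2 and a phenyl ring with fluorine at both meta positions sits on C7 in `CC(C)[CH:2]=[C:5]=O.Fc1cc(F)cc([CH:7]=[O:4])c1>>CC(C)[C@H:2]1[C:5](=O)[O:4][C@H:7]1c1cc(F)cc(F)c1`. As drawn, from left to right, this step is a [2+2] cycloaddition of a ketene with a carbonyl compound to a beta-lactone. On the left, the ketene has C2 doubly bonded to C5, and C5 doubly bonded to an oxygen atom that bears no label. C2 carries one hydrogen besides the isopropyl group, and C5 carries no hydrogen at all. The second molecule on the left is an aryl aldehyde, with C7 holding one hydrogen, the aryl ring and a double bond to O4. In that ring, the two carbons bearing fluorine flank a single ring carbon with hydrogen on it. The right side is one molecule, and it holds a four-membered ring made of three carbons and one oxygen. The ring runs from C2 to C5, from C5 to O4, from O4 to C7, and from C7 back to C2. Two bonds form: C2-C7 joins the ketene carbon bearing the isopropyl group to the aldehyde carbon, and C5-O4 joins the central ketene carbon to the aldehyde oxygen. C2-C5 drops to a single bond, and C7-O4 drops to a single bond. No drawn bond breaks outright. In the product, C5 is a carbonyl carbon in the ring, with its unlabelled oxygen outside the ring. C2 and C7 each have four different groups attached and are drawn as stereocentres. Electronic energies in the gas phase are used throughout; a reaction energy is the difference between the separate, relaxed molecules of the two sides; one set of geometries, optimised at B3LYP-D3(BJ)/def2-SVP, serves both levels. The reaction energy of this step is -31.1 kcal/mol at B3LYP-D3(BJ)/def2-SVP, -25.0 kcal/mol at B3LYP-D3(BJ)/def2-TZVP; the shift is +6.1 kcal/mol. Over 383 counted steps of this class, the median shift is +6.3 kcal/mol and eight of ten fall between +5.4 kcal/mol and +7.4 kcal/mol; this step, one of those counted, lies inside that span. For a further step in this class, add 6.3 kcal/mol to its reaction energy at B3LYP-D3(BJ)/def2-SVP to estimate the one at B3LYP-D3(BJ)/def2-TZVP, give or take 1.1 kcal/mol, as far as that span reaches from the median; such a margin covers the move from one level to the other and says nothing of the error left at the second. Worked on this step, -31.1 kcal/mol plus 6.3 kcal/mol makes -24.8 kcal/mol, where B3LYP-D3(BJ)/def2-TZVP gives -25.0 kcal/mol; the difference, 0.2 kcal/mol, is inside the margin. This step's reaction energy is better taken from ωB97M-V/def2-TZVP, which on the same geometries gives -32.6 kcal/mol.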